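Look at what is drawn before anything else. The nitrone `C=[N+]([O-])C(C)(C)C` has a tert-butyl group on nitrogen, and its carbon end is a bare methylene with nothing else on it. Its oxygen carries the formal negative charge and its nitrogen the formal positive one. The alkyne `C#Cc1cccs1` is a terminal one: a thienyl ring sits on one alkyne carbon and a single hydrogen sits on the other. With the atoms labelled, the nitrone is `CC(C)(C)[N+:4](=[CH2:5])[O-:3]` and the alkyne is `c1csc([C:1]#[CH:2])c1`. C5 is the methylene carbon, O3 the oxygen, and N4 the nitrogen that holds both of them and the tert-butyl group. C1 is the alkyne carbon with the ring on it, and C2 is the one with the hydrogen.

Each end of the nitrone has to find an end of the alkyne, and they can line up in two ways. One way is `CC(C)(C)[N+:4](=[CH2:5])[O-:3].c1csc([C:1]#[CH:2])c1>>CC(C)(C)[N:4]1[CH2:5][CH:2]=[C:1](c2cccs2)[O:3]1`. Here C5-C2 forms and O3-C1 forms, which puts the ring-bearing carbon on oxygen in the product `CC(C)(C)N1CC=C(c2cccs2)O1`. The other way is `CC(C)(C)[N+:4](=[CH2:5])[O-:3].c1csc([C:1]#[CH:2])c1>>CC(C)(C)[N:4]1[CH2:5][C:1](c2cccs2)=[CH:2][O:3]1`. Here C5-C1 forms and O3-C2 forms, which puts the ring-bearing carbon on the old methylene carbon and gives `CC(C)(C)[N:4]1[CH2:5][C:1](c2cccs2)=[CH:2][O:3]1`. In both, C5-N4 drops to a single bond, and the triple bond between C1 and C2 ends up as a double bond. Each product is a ring of five atoms with oxygen and nitrogen side by side, and the two differ in which ring carbon holds the thienyl group. I will call the first route the substituted carbon at oxygen path and the second the substituted carbon at carbon path.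

The forecaster reasoned from the structures alone. The forecaster reasoned that the nitrone oxygen would be the nucleophilic end and that C5 would be the electrophilic end. It reasoned that C2 would carry the larger orbital coefficient. It thought that any positive charge building at C1 would spread into the thienyl ring. The forecaster expected that pairing C5 with C2 and O3 with C1 would suit both preferences. The forecaster expected that the substituted carbon at oxygen path would have the lower barrier.

Unless something else is named, barriers are counted from the separated molecules and given in electronic energy, in the gas phase, at ωB97M-V/def2-TZVP//B3LYP-D3(BJ)/def2-SVP. The blind forecast that the substituted carbon at oxygen path would have the lower barrier does not hold: the barrier in electronic energy above the separated molecules at ωB97M-V/def2-TZVP//B3LYP-D3(BJ)/def2-SVP in the gas phase on the substituted carbon at carbon path, 12.8 kcal/mol, and that on the substituted carbon at oxygen path, 13.3 kcal/mol, are about the same.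

Next come the transition states, each of which holds the reacting atoms in a ring of five atoms. By bond order is meant the Wiberg bond order in the IAO basis, at B3LYP-D3(BJ)/def2-SVP. Take the route that joins C5 to C2 and O3 to C1. The optimised structure has 2.07 Å for C5-C2 and 2.34 Å for O3-C1 at the transition state of the substituted carbon at oxygen path. In bond order, C5-C2 stands at 40% of its change in bond order, and O3-C1 stands at 21% of its change in bond order. C5-C2 is further along than O3-C1 at the transition state of the substituted carbon at oxygen path.

The other route joins C5 to C1 and O3 to C2. Its transition state shows 2.25 Å for C5-C1 and 2.01 Å for O3-C2 at the transition state of the substituted carbon at carbon path. In bond order, C5-C1 stands at 32% of its change in bond order, and O3-C2 stands at 33% of its change in bond order. O3-C2 and C5-C1 are about equally far along at the transition state of the substituted carbon at carbon path. As for where each saddle point stands, the transition state is early in both paths.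

Back to the heights of the two barriers: the barrier in electronic energy above the separated molecules at ωB97M-V/def2-TZVP//B3LYP-D3(BJ)/def2-SVP in the gas phase of the substituted carbon at oxygen path and that of the substituted carbon at carbon path lie 0.5 kcal/mol apart, which counts as about the same. The substituted carbon at carbon path and the substituted carbon at oxygen path lie too close to name a winner.

Turning to the two products, the reaction energy in electronic energy between the separate, relaxed molecules of the two sides at ωB97M-V/def2-TZVP//B3LYP-D3(BJ)/def2-SVP in the gas phase on the substituted carbon at carbon path, -50.1 kcal/mol, and that on the substituted carbon at oxygen path, -50.9 kcal/mol, are about the same.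

One last look at the barriers, with the method that produced the geometries: the barrier in electronic energy above the separated molecules at B3LYP-D3(BJ)/def2-SVP in the gas phase on the substituted carbon at carbon path, 7.4 kcal/mol, and that on the substituted carbon at oxygen path, 6.8 kcal/mol, are about the same.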